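Bonds to sort out in `C[Si](C)(C)c1cccc(-[c:7]2[n:8][s:2][c:4](=O)[o:3]2)c1>>C[Si](C)(C)c1cccc([C:7]#[N+:8][S-:2])c1.O=[C:4]=[O:3]`: C7-O3 and S2-C4 break, and no pair of atoms that is unbonded on the left is bonded on the right. As drawn, from left to right, this step is a loss of carbon dioxide from a 1,3,4-oxathiazol-2-one to a nitrile sulfide.

Left side first. `C[Si](C)(C)c1cccc(-[c:7]2[n:8][s:2][c:4](=O)[o:3]2)c1` is one neutral molecule: a benzene ring with two substituents in a meta relationship, a trimethylsilyl group and a five-membered heterocycle. Within the heterocycle, C7 is the carbon attached to the benzene ring, and its two ring partners are N8 and O3. S2 sits between N8 and C4. C4 is bonded to S2 and O3 and also bears an exocyclic oxygen through a double bond. None of the five heterocycle atoms carries a hydrogen.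

Right side: two separate molecules. `C[Si](C)(C)c1cccc([C:7]#[N+:8][S-:2])c1` is the nitrile sulfide, an open chain of C7, N8 and S2 on the silyl-substituted benzene ring. C7-N8 is a double bond in the heterocycle and a triple bond here. N8 carries a formal positive charge and S2 a formal negative charge, and the two cancel, leaving this molecule neutral overall. S2 is now terminal, with N8 as its one neighbour. `O=[C:4]=[O:3]` is carbon dioxide, with C4 at the centre between O3 and the exocyclic oxygen of the reactant. C4-O3 rises to a double bond.

The energies are electronic, in the gas phase; the geometries come from B3LYP-D3(BJ)/def2-SVP and stay the same at both levels; each reaction energy is taken between the separate, relaxed molecules of the two sides. This step's reaction energy is 9.6 kcal/mol at B3LYP/def2-SVP and 14.5 kcal/mol at B3LYP-D3(BJ)/def2-SVP: a shift of +4.9 kcal/mol. In this class, with 261 steps counted, the median shift is +4.8 kcal/mol and eight of ten fall between +4.5 kcal/mol and +5.3 kcal/mol; this step, one of those counted, lies inside that span. For a further step in this class, the estimate of the reaction energy at B3LYP-D3(BJ)/def2-SVP is the value at B3LYP/def2-SVP plus 4.8 kcal/mol, usually to within 0.5 kcal/mol, that span's farthest reach from its median; that margin is on the change of level alone. This step by the rule: 9.6 kcal/mol plus 4.8 kcal/mol comes to 14.4 kcal/mol; at B3LYP-D3(BJ)/def2-SVP the calculation gives 14.5 kcal/mol; the difference, 0.1 kcal/mol, is inside the margin.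

How often such an estimate holds was counted on some computed cases of the class; for further cases it may hold less often.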